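In the reaction `O=c1o[cH:3][cH:5][cH:4][cH:6]1.O=C1C[C:7](=[CH2:2])C(=O)O1>>O=C1C[C@@:7]2(C(=O)O1)[C@H:3]1OC(=O)[C@H:6]([CH:4]=[CH:5]1)[CH2:2]2`, a ring oxygen sits on C3, a carbonyl carbon sits on C6, and C7 carries a second carbonyl carbon and a ring methylene group, while C2 is a terminal methylene carbon. The step drawn here, read from left to right, is a Diels-Alder reaction of a 2-pyrone with an alkene.

The pyrone `O=c1o[cH:3][cH:5][cH:4][cH:6]1` is a six-membered unsaturated lactone: its ring runs from the carbonyl carbon through the ring oxygen to C3, then on through C5, C4 and C6, and back to the carbonyl carbon. C3, C5, C4 and C6 each carry one hydrogen. The alkene `O=C1C[C:7](=[CH2:2])C(=O)O1` is a five-membered cyclic anhydride: two carbonyl carbons are linked through the ring oxygen, one attached directly to C7 and the other through the ring methylene group. C7 bears no hydrogen and carries the exocyclic double bond to C2, which bears two hydrogens. Two carbon-carbon bonds form: C6-C2 joins the carbonyl-side end of the pyrone to the methylene carbon, and C3-C7 joins its oxygen-side end to the ring carbon of the anhydride. C2-C7 drops to a single bond, C5-C3 and C6-C4 each drop to a single bond, and C4-C5 rises to a double bond. The product `O=C1C[C@@:7]2(C(=O)O1)[C@H:3]1OC(=O)[C@H:6]([CH:4]=[CH:5]1)[CH2:2]2` holds a new six-membered carbocycle of C3, C5, C4, C6, C2 and C7, bridged between C3 and C6 by the lactone oxygen and carbonyl carbon, and C7 is now a quaternary spiro centre shared with the anhydride ring.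

Both barriers are electronic energies in the gas phase, counted from the separated molecules, on geometries from B3LYP-D3(BJ)/def2-SVP. Between B3LYP-D3(BJ)/def2-SVP and ωB97M-V/def2-TZVP this step's barrier moves by +4.7 kcal/mol: from 11.4 kcal/mol to 16.1 kcal/mol. Eight of ten of the 31 steps of its class computed alike show a move between +3.9 kcal/mol and +6.6 kcal/mol, with a median of +4.8 kcal/mol: this step lies inside that span. What to allow for on a next step of this class computed alike: 1.8 kcal/mol around the barrier at B3LYP-D3(BJ)/def2-SVP with the class's median added, as in eight of ten or more of these steps. On this step itself 11.4 kcal/mol with the median added gives 16.2 kcal/mol, 0.1 kcal/mol from the 16.1 kcal/mol at ωB97M-V/def2-TZVP: within that allowance.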